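`C#[C:7]/[N+:5]([O-:2])=[CH:6]\C`

An ethynyl group sits on the nitrogen N5, the oxygen O2 sits on the same nitrogen, and a methyl group sits on the neighbouring carbon C6: `C#[C:7]/[N+:5]([O-:2])=[CH:6]\C>>C#[C:7][O:2]/[N:5]=[CH:6]/C`. A carbon-oxygen bond forms and a carbon-nitrogen bond breaks: this pattern the step shares with the other members of its class, steps that start from one molecule, all from a public data set, all recomputed alike. In the steps of one class the same bonds change and the same ones share an atom; the members have at most 10 non-hydrogen atoms. The reactant is a small open-chain nitrone: N5 carries a formal plus charge, O2 carries a formal minus charge, and N5 is double-bonded to C6, which bears one hydrogen and the methyl group. C7 is the inner carbon of the ethynyl group, the one joined to N5; the outer carbon carries the terminal hydrogen and is tied to C7 by the triple bond. In the step, the ethynyl group shifts from the nitrogen to the oxygen next to it: the N5-C7 bond breaks and the O2-C7 bond forms. At the saddle point, O2, N5 and C7 form a three-membered ring, with C6 outside it. The product, `C#[C:7][O:2]/[N:5]=[CH:6]/C`, is an oxime ether: new in it is the ethynyl group on oxygen, O2 now bears C7 and N5, N5 bears no carbon but C6, and the formal charges are gone. Gas phase, electronic energies, barriers from the minimum at the reactant end of the path; the geometries come from B3LYP-D3(BJ)/def2-SVP. The barrier of this step: 49.3 kcal/mol at B3LYP-D3(BJ)/def2-SVP; 47.0 kcal/mol at ωB97M-V/def2-TZVP; the move, -2.3 kcal/mol. In its class, 145 steps computed alike, the same change comes to +0.6 kcal/mol in the median and to between -2.4 kcal/mol and +2.8 kcal/mol in eight of ten: this step lies inside that span. The class's median move, +0.6 kcal/mol, is smaller than the allowance, so it is the allowance that counts; for a next step of this class computed alike, add the class's median to its barrier at B3LYP-D3(BJ)/def2-SVP and allow 3.0 kcal/mol either way for the barrier at ωB97M-V/def2-TZVP: it held in eight of ten or more of these steps. 2.3 kcal/mol is this step's miss with nothing added, 2.9 kcal/mol its miss with the median added (49.3 kcal/mol gives 49.9 kcal/mol, against 47.0 kcal/mol at ωB97M-V/def2-TZVP); the second is within the allowance; here the barrier at B3LYP-D3(BJ)/def2-SVP taken as it is lies nearer than the sum. This step belongs to the 145 steps counted.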